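One bond has to be made and none has to be broken in `COC[C:6]#[N+:4][N-:5][C:3](C(F)(F)F)=[CH2:8]>>COC[C:6]1=[N:4][N:5]=[C:3](C(F)(F)F)[CH2:8]1`: C6-C8 forms. This new bond joins the carbon C6, which carries the methoxymethyl group, to the terminal methylene carbon C8, and the open chain of the reactant becomes the five-membered ring of the product `COC[C:6]1=[N:4][N:5]=[C:3](C(F)(F)F)[CH2:8]1`. Around that ring the atoms run C6, N4, N5, C3, C8, and back to C6. The remaining changes as drawn lie inside the same chain. N5-C3 rises to a double bond, and C3-C8 drops to a single bond. C6-N4 is drawn triple in the reactant and double in the product. The reactant carries a formal positive charge on N4 and a formal negative charge on N5, and the product is drawn with neither. The trifluoromethyl group stays on C3 from one side of the arrow to the other.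

As drawn, from left to right, this step is a 1,5-electrocyclisation of an N-vinyl nitrile imine.

How high is the barrier to this ring closure, and what is the energy of the product relative to the reactant? How far do those two numbers differ from one level of theory to another?

The saddle point and the minima on both sides were optimised at B3LYP-D3(BJ)/def2-SVP, and each further level in this discussion is a single point on those structures. Here the level is B3LYP-D3(BJ)/def2-SVP in the gas phase, energies are told in electronic energy and a barrier is measured from the reactant at its lowest located minimum, save where something else is named. Closing C6-C8 means passing a barrier of 19.0 kcal/mol at B3LYP-D3(BJ)/def2-SVP in the gas phase, in electronic energy, above the reactant at its lowest located minimum. For the step as drawn, the calculation gives a -35.5 kcal/mol reaction energy at B3LYP-D3(BJ)/def2-SVP in the gas phase, in electronic energy, between the reactant and the product, each at its lowest located minimum.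

The nearest neighbour of this level is the same method with the dispersion term taken away. Its single point gives a barrier of 20.1 kcal/mol at B3LYP/def2-SVP//B3LYP-D3(BJ)/def2-SVP in the gas phase, in electronic energy, above the reactant at its lowest located minimum. The same structures carry a -34.8 kcal/mol reaction energy at B3LYP/def2-SVP//B3LYP-D3(BJ)/def2-SVP in the gas phase, in electronic energy, between the reactant and the product, each at its lowest located minimum. At B3LYP-D3(BJ)/def2-SVP, in electronic energy, the D3(BJ) dispersion term lowers the barrier, counted from the reactant at its lowest located minimum, by 1.1 kcal/mol.

A change of basis set comes next, and the dispersion term stays out of this level too. The ring closure here presents a barrier of 18.5 kcal/mol at B3LYP/6-31G(d)//B3LYP-D3(BJ)/def2-SVP in the gas phase, in electronic energy, above the reactant at its lowest located minimum. The overall step comes out with a -38.7 kcal/mol reaction energy at B3LYP/6-31G(d)//B3LYP-D3(BJ)/def2-SVP in the gas phase, in electronic energy, between the reactant and the product, each at its lowest located minimum. Going from B3LYP-D3(BJ)/def2-SVP to B3LYP/6-31G(d)//B3LYP-D3(BJ)/def2-SVP, in electronic energy in the gas phase, moves the barrier, counted from the reactant at its lowest located minimum, by 0.5 kcal/mol: the two values count as about the same.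

Two further levels remain, and each changes both the functional and the basis set of those above. The first of them yields a barrier of 18.0 kcal/mol at M06-2X/6-311+G(d,p)//B3LYP-D3(BJ)/def2-SVP in the gas phase, in electronic energy, above the reactant at its lowest located minimum. For the same pair of minima it yields a -43.7 kcal/mol reaction energy at M06-2X/6-311+G(d,p)//B3LYP-D3(BJ)/def2-SVP in the gas phase, in electronic energy, between the reactant and the product, each at its lowest located minimum. The second yields a barrier of 16.7 kcal/mol at ωB97X-D/def2-TZVP//B3LYP-D3(BJ)/def2-SVP in the gas phase, in electronic energy, above the reactant at its lowest located minimum. Its value for the overall step is a -45.7 kcal/mol reaction energy at ωB97X-D/def2-TZVP//B3LYP-D3(BJ)/def2-SVP in the gas phase, in electronic energy, between the reactant and the product, each at its lowest located minimum. Going from B3LYP-D3(BJ)/def2-SVP to ωB97X-D/def2-TZVP//B3LYP-D3(BJ)/def2-SVP, in electronic energy in the gas phase, lowers the barrier, counted from the reactant at its lowest located minimum, by 2.3 kcal/mol.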